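In `O=[C:8]=[CH2:7].O=[C:3]=[CH:4]F>>O=[C:8]1[CH2:7][C:3](=O)[C@@H:4]1F`, the bonds that have to be made are C7-C3 and C8-C4, C7-C8 drops to a single bond, and C4-C3 drops to a single bond. As drawn, from left to right, this step is a [2+2] cycloaddition of two ketenes to a cyclobutane-1,3-dione. On the left stands ketene, `[CH2:7]=[C:8]=O`, whose central carbon C8 is double-bonded to the methylene carbon C7 and to oxygen. Beside it stands fluoroketene, `O=[C:3]=[CH:4]F`, with C3 as its central carbon and C4 as its terminal carbon. C4 bears one hydrogen and the fluorine atom, and C7 bears two hydrogens. Each new bond runs from the terminal carbon of one molecule to the central carbon of the other. On the right stands a single molecule, `O=[C:8]1[CH2:7][C:3](=O)[CH:4]1F`, with a four-membered carbon ring and two ketone groups. C3 and C8 are the ketone carbons, set across the ring from each other, with C7 and C4 as the two ring carbons between them. Both reaction energies are differences between the separate, relaxed molecules of the two sides, product side less reactant side; the class is one in which two molecules become one; the level is B3LYP-D3(BJ)/def2-SVP in the gas phase, for geometries and harmonic frequencies too. In electronic energy the reaction energy is -33.7 kcal/mol, with zero-point energy -29.4 kcal/mol: this step's correction comes to +4.3 kcal/mol. Zero-point energy is what vibrations hold even at absolute zero; one molecule made from two has more vibrations than the two had together. Whatever the class, over 22,029 computed steps in which two molecules become one, the largest with 28 non-hydrogen atoms, the corrections have their median at +4.5 kcal/mol; +3.4 kcal/mol to +5.6 kcal/mol holds four in five; where no class is known, add 4.5 kcal/mol to the electronic reaction energy and keep a margin of 1.1 kcal/mol. That margin comes from the classes counted, most of them cycloadditions, and holds less often outside them. +3.4 kcal/mol is the median correction of 52 counted steps of this one class; four in five of them lie from +3.2 kcal/mol to +3.7 kcal/mol; this step's own correction lies over that range. The class's rule gives a further step's reaction energy with zero-point energy as its electronic reaction energy plus 3.4 kcal/mol, give or take 0.3 kcal/mol (how far that range reaches from its median); the two margins come from how far the corrections scatter; the error of the level itself is in neither. On this step, by the count of molecules alone, -33.7 kcal/mol plus 4.5 kcal/mol gives -29.2 kcal/mol, 0.2 kcal/mol from the computed -29.4 kcal/mol: inside the count's margin of 1.1 kcal/mol. The class's rule yields -33.7 kcal/mol plus 3.4 kcal/mol, that is -30.3 kcal/mol, and leaves 0.9 kcal/mol to the computed -29.4 kcal/mol: outside the class's margin of 0.3 kcal/mol; on this step the rule by the count of molecules is the closer of the two.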